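Bonds to make and break in `C[C:3]1=[C:10](c2cc(F)cc(F)c2)[CH2:6][CH:8]=[CH:4][CH2:7]1>>C[c:3]1[c:10](-c2cc(F)cc(F)c2)[cH:6][cH:8][cH:4][cH:7]1.[H][H]`: H6-H7 forms, H6-C6 breaks, C7-H7 breaks. As drawn, from left to right, this step is a loss of dihydrogen from a cyclohexa-1,4-diene to an arene.

Sort out the ring now, to save confusion later. The reactant `C[C:3]1=[C:10](c2cc(F)cc(F)c2)[CH2:6][CH:8]=[CH:4][CH2:7]1` is a six-membered carbon ring; going round from the methyl-bearing carbon, the atoms are C3, C10, C6, C8, C4, C7. C10-C3 and C4-C8 are drawn double; C6-C10, C6-C8, C3-C7 and C7-C4 are drawn single. C6 and C7 are the methylene carbons of the ring, and they stand opposite each other, with two ring atoms between them on either side. H6 is one of the two hydrogens on C6, and H7 is one of the two on C7. The two hydrogens that have to meet start on carbons that share no bond. C10 carries a phenyl ring with fluorine at both meta positions. C3 carries a methyl group. C8 and C4 carry one hydrogen each, and C3 and C10 carry none.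

The product side has two molecules. One is `C[c:3]1[cH:7][cH:4][cH:8][cH:6][c:10]1-c1cc(F)cc(F)c1`, with the methyl group and the fluorinated phenyl ring on neighbouring carbons, C3 and C10, of a benzene ring. In it, C6, C8, C4 and C7 each bear one hydrogen, and the bonds of that ring are drawn alike. The other is `[H][H]`, made of H6 and H7 alone.

Barriers are heights above the reactant at its lowest located minimum; the geometries are those optimised in the gas phase, and a solvent model enters by single-point energies on them; the barriers told here are electronic energies, all at B3LYP-D3(BJ)/def2-SVP. For this step a barrier of 45.2 kcal/mol in the gas phase stands beside one of 45.0 kcal/mol in a conductor-like polarizable continuum model of toluene; that makes a shift of -0.2 kcal/mol. Among the steps counted for the class, 117 in all, a median shift of -0.2 kcal/mol is found, and a span of -0.3 kcal/mol to -0.1 kcal/mol for eight of ten; this step belongs to those counted and lies within that span. Turning to a further step of this class, the class's rule gives that step's barrier in the conductor-like model of toluene as the one in the gas phase less 0.2 kcal/mol, plus or minus 0.1 kcal/mol, the span's greatest distance from the median; that margin is on the change of medium alone. Put to this step, the rule gives 45.2 kcal/mol less 0.2 kcal/mol, or 45.0 kcal/mol: to the tenth the barrier computed in the conductor-like model of toluene; with nothing taken off the gap would be 0.2 kcal/mol.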